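We start with what the board shows: `C[C:7]([CH:5]=[CH2:9])=[CH2:4].C[C:3](C(=O)C(F)(F)F)=[CH2:1]>>C[C:7]1=[CH:5][CH2:9][CH2:1][C@:3](C)(C(=O)C(F)(F)F)[CH2:4]1`. C3 carries a methyl group and the trifluoroacetyl group, while C1 is a bare methylene end. On the other partner, C7 carries a methyl group, and C4 and C9 are methylene ends. As drawn, from left to right, this step is a Diels-Alder reaction. The bonds C9-C1 and C4-C3 form, and a six-membered ring closes. C5-C7 rises to a double bond. C9-C5, C7-C4 and C1-C3 each drop to a single bond. The transition state we take is exo.

The forecaster reasoned that the trifluoromethyl group would pull electron density out of the alkene. It reasoned that this alkene should be a willing partner for the methyl-bearing diene. The forecaster expected the barrier to sit below that of an unactivated pairing. It also expected the quaternary center at C3 to push the barrier back up. The forecaster reasoned that the step should be strongly downhill, with two pi bonds traded for two sigma bonds. It expected the quaternary center and the conjugation lost at the carbonyl to trim that gain.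

So how high is the saddle point? What follows is electronic energy at ωB97M-V/def2-TZVP on geometries from B3LYP-D3(BJ)/def2-SVP in the gas phase, with each barrier counted from the separated molecules, wherever nothing else is named. The climb comes to a barrier that comes to 17.6 kcal/mol above the separated molecules, in electronic energy at ωB97M-V/def2-TZVP//B3LYP-D3(BJ)/def2-SVP in the gas phase. The blind forecast of 18.0 kcal/mol for the barrier in electronic energy above the separated molecules at ωB97M-V/def2-TZVP//B3LYP-D3(BJ)/def2-SVP in the gas phase proved 0.4 kcal/mol too high, which counts as a hit.

Now we go through the kinds of energy on the board. Our next entry is a barrier that comes to 19.1 kcal/mol above the separated molecules, in electronic energy with zero-point energy at ωB97M-V/def2-TZVP//B3LYP-D3(BJ)/def2-SVP in the gas phase. The enthalpy of activation is the heat taken up at constant pressure in going from the starting molecules to the saddle point. Here we write a barrier that comes to 18.5 kcal/mol above the separated molecules, in enthalpy at ωB97M-V/def2-TZVP//B3LYP-D3(BJ)/def2-SVP in the gas phase. Then we turn to a barrier that comes to 32.1 kcal/mol above the separated molecules, in free energy (harmonic, 1 atm) at ωB97M-V/def2-TZVP//B3LYP-D3(BJ)/def2-SVP in the gas phase. The treatment of the low modes gives a barrier that comes to 32.8 kcal/mol above the separated molecules, in free energy (low modes after Grimme, 1 atm) at ωB97M-V/def2-TZVP//B3LYP-D3(BJ)/def2-SVP in the gas phase. The other standard state gives a barrier that comes to 30.2 kcal/mol above the separated molecules, in free energy (harmonic, 1 M) at ωB97M-V/def2-TZVP//B3LYP-D3(BJ)/def2-SVP in the gas phase, and with it a barrier that comes to 31.0 kcal/mol above the separated molecules, in free energy (low modes after Grimme, 1 M) at ωB97M-V/def2-TZVP//B3LYP-D3(BJ)/def2-SVP in the gas phase.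

Where do we start the count? The two partners also form a complex, and that zero gives a barrier that comes to 18.7 kcal/mol above the complex of the two partners, in electronic energy at ωB97M-V/def2-TZVP//B3LYP-D3(BJ)/def2-SVP in the gas phase. The same zero gives a barrier that comes to 21.0 kcal/mol above the complex of the two partners, in free energy (low modes after Grimme, 1 atm) at ωB97M-V/def2-TZVP//B3LYP-D3(BJ)/def2-SVP in the gas phase. Counted from the complex of the two partners the barrier in electronic energy at B3LYP-D3(BJ)/def2-SVP in the gas phase is 3.3 kcal/mol higher than counted from the separated molecules. The depth of the complex is no sharp number here: in a double-zeta basis close partners borrow each other's basis functions, and that lowers both the complex and the transition state by a few kcal/mol against the separated molecules.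

Where does the step lead? The step has a reaction energy of -45.2 kcal/mol between the separate, relaxed molecules of the two sides, in electronic energy at ωB97M-V/def2-TZVP//B3LYP-D3(BJ)/def2-SVP in the gas phase. The blind forecast of -38.0 kcal/mol for the reaction energy in electronic energy between the separate, relaxed molecules of the two sides at ωB97M-V/def2-TZVP//B3LYP-D3(BJ)/def2-SVP in the gas phase proved 7.2 kcal/mol too high. The path has a reaction energy of -38.0 kcal/mol between the minima at the two ends of the path, in electronic energy at ωB97M-V/def2-TZVP//B3LYP-D3(BJ)/def2-SVP in the gas phase. We also write down a reaction energy of -34.8 kcal/mol between the minima at the two ends of the path, in electronic energy at B3LYP-D3(BJ)/def2-SVP in the gas phase.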